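Notes to self on one step, as drawn: `C/[N+:7]([CH2-:3])=[CH:2]/C.C1COC(C[C:4]#[CH:1])O1>>C[N:7]1[CH2:3][CH:1]=[C:4](CC2OCCO2)[C@H:2]1C`.

The forecaster's opening thought was that the ylide would be very reactive, with no stabilising group on it. As drawn, from left to right, this step is a 1,3-dipolar cycloaddition of an azomethine ylide to an alkyne. Partner A is `[CH2-:3]/[N+:7](C)=[CH:2]\C`, which bears C2, C3 and N7, and partner B is `[CH:1]#[C:4]CC1OCCO1`, which bears C1 and C4.

Reading the drawing: N7 stands between C2 and C3. C3 is a bare methylene end, and C2 carries a methyl group. C1 is the terminal alkyne carbon, and C4 carries the side chain, a methylene linker to the ring with two oxygens. Two bonds form, C2-C4 and C3-C1, and a ring of five atoms closes: N7, C3, C1, C4 and C2. C2-N7 drops to a single bond, and C4-C1 drops to a double bond.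

The forecaster reasoned that the alkyne would count as unactivated behind its saturated linker. It judged that this pairing would decide the size of the barrier. The forecaster thought that C3 would be the more exposed and more carbanion-like end of the ylide. It expected C3 to meet the unsubstituted C1, and it expected C3-C1 to be the shorter forming bond at the transition state. The forecaster reasoned that the methyl group on C2 and the side chain on C4 would hold C2-C4 back. That bond should be noticeably longer. The forecaster expected a strongly exothermic step and concluded that the transition state should be early, with both forming bonds still long.

Now the calculation. The level is ωB97M-V/def2-TZVP//B3LYP-D3(BJ)/def2-SVP in the gas phase, the energies are given in electronic energy and a barrier is counted from the complex of the two partners, unless something else is named. Taking the height of the climb, the barrier in electronic energy above the complex of the two partners in the gas phase, always with the saddle point and the minima on both sides as optimised at B3LYP-D3(BJ)/def2-SVP, comes to 7.4 kcal/mol at B3LYP-D3(BJ)/def2-SVP, 8.5 kcal/mol at B3LYP-D3(BJ)/def2-TZVP, 8.6 kcal/mol at ωB97X-D/def2-SVP, 9.8 kcal/mol at ωB97X-D/def2-TZVP and 8.5 kcal/mol at ωB97M-V/def2-TZVP. The blind forecast of 9.5 kcal/mol for the barrier in electronic energy above the complex of the two partners at ωB97M-V/def2-TZVP//B3LYP-D3(BJ)/def2-SVP in the gas phase came out 1.0 kcal/mol too high, which counts as a hit.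

What does that climb pay for? The electronic distortion energy of partner B at B3LYP-D3(BJ)/def2-SVP in the gas phase, 9.2 kcal/mol, is larger than that of partner A, 6.4 kcal/mol. The other side of the ledger holds an electronic interaction energy of -16.6 kcal/mol between the two distorted partners at the transition state at B3LYP-D3(BJ)/def2-SVP in the gas phase. On the orbital side, the calculation places the HOMO of partner A at -4.1 eV at B3LYP-D3(BJ)/def2-SVP and the LUMO of partner B at 1.1 eV at B3LYP-D3(BJ)/def2-SVP. The gap from the HOMO of partner A to the LUMO of partner B at B3LYP-D3(BJ)/def2-SVP, 5.2 eV, is smaller than the gap from the HOMO of partner B to the LUMO of partner A at B3LYP-D3(BJ)/def2-SVP, 7.2 eV. For the step overall, the calculation has a reaction energy of -79.1 kcal/mol between the minima at the two ends of the path, in electronic energy at ωB97M-V/def2-TZVP//B3LYP-D3(BJ)/def2-SVP in the gas phase.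

Now the saddle point itself, which comes with a single imaginary frequency of 322i cm-1. Looking at that mode, of the stretching of the two forming bonds in the imaginary mode, C2-C4 makes up 41%. The optimised structure has a C2-C4 distance of 2.58 Å at the transition state. The forecast of 2.55 Å for C2-C4 came out 0.03 Å too short, which counts as a hit. The other new bond comes in with a C3-C1 distance of 2.41 Å. The forecast of 2.20 Å for C3-C1 came out 0.21 Å too short. For scale, compare a C2-C4 distance of 1.52 Å at the product end of the path and a C3-C1 distance of 1.50 Å.

How far along is all this? By bond order is meant the Wiberg bond order in the IAO basis, by charge the IAO charge, at B3LYP-D3(BJ)/def2-SVP. The saddle point carries a bond order of 0.20 for C2-C4 at the transition state and a bond order of 0.25 for C3-C1. In the same structure the bonds already present carry a bond order of 1.33 for C2-N7, a bond order of 1.33 for C3-N7 and a bond order of 2.62 for C4-C1. Along the path the bonds change in one stage. C2-C4 stands at 20% of its change in bond order at the transition state, and C3-C1 stands at 23% of its change in bond order. On average the two forming bonds stand at 22% of their change in bond order, with a synchronicity of 0.92 at the transition state. The blind forecast that the transition state would be early holds: the saddle point is early.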